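What did the forecaster think on seeing `O=[CH:6][NH:1][CH2:8][C:2]#[CH:7]` beside its products `[CH2:7]=[C:2]=[CH2:8]` and `O=[C:6]=[NH:1]`? The forecaster pictured a single ring-shaped fragmentation. To the forecaster the formyl hydrogen would change hands while the nitrogen-carbon bond gives up.

What do the drawn structures themselves say? Six reacting atoms make up the ring of the transition state: C6, N1, C8, C2, C7 and H6. C6-H6 breaks. C7-H6 forms. N1-C8 breaks. In the reactant H6 stands on the formyl carbon C6, and in the products it stands on C7.

How high did the forecaster expect the barrier to be? The forecaster reasoned that the formyl bond to hydrogen should be comparatively weak, and it thought that this would help. The forecaster held that the bond from nitrogen to the propargylic carbon should be strong. It reasoned that the two cumulated products would not be especially stable beside the formamide, so that the step should cost enthalpy. The forecaster concluded that such a step should have a high barrier.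

What look did it expect for the transition state? The forecaster argued that products lying above the reactant should give a transition state resembling them, and it judged the transition state to be late. It expected N1-C8 to be strongly stretched there. It expected C6-H6 to be lengthened as well, though by a smaller amount.

What is the geometry at the saddle point? The calculation gives lengths of 1.20 Å for C7-H6 and 1.58 Å for C6-H6 and 1.80 Å for N1-C8 at the transition state. For reference, the bonds that break show C6-H6 measuring 1.11 Å in the reactant as the data set optimised it and N1-C8 measuring 1.46 Å. The saddle point has a single imaginary frequency of 606i cm-1.

How far has each bond come? A word on terms: by bond order is meant the Wiberg bond order in the IAO basis, by charge the IAO charge, at B3LYP-D3(BJ)/def2-SVP on the data set's geometries. On the hydrogen's two bonds, C7-H6 stands at 73% of its change in bond order at the transition state, and C6-H6 stands at 72% of its change in bond order. On the bond to nitrogen, N1-C8 stands at 41% of its change in bond order. The calculation also finds that the three forming and breaking bonds have made 62% of their change in bond order on average, with a synchronicity of 0.83 at the transition state.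

What of the energies? The convention comes before them: barriers are counted from the reactant as the data set optimised it; unless something else is named they are given in enthalpy, in the gas phase, at B97-D3/def2-mSVP. The energies at B97-D3/def2-mSVP are those of the data set of Grambow, Pattanaik and Green; the set checked that the motion of the imaginary mode fits the bonds that change and reports no path followed down from the saddle point; bond orders, charges and any energy named at B3LYP-D3(BJ)/def2-SVP are ours, on the data set's geometries. The calculation gives a 43.9 kcal/mol barrier in enthalpy at B97-D3/def2-mSVP in the gas phase (above the reactant as the data set optimised it). Between the two sides it gives a reaction energy of -9.1 kcal/mol in enthalpy at B97-D3/def2-mSVP in the gas phase (between the two sides as the data set optimised them). At this level the calculation does not bear out the forecaster's guess that the step would cost enthalpy. For the way back it gives a reverse barrier of 53.1 kcal/mol in enthalpy at B97-D3/def2-mSVP in the gas phase (above the products as the data set optimised them together, as one complex).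

What became of the guess on the barrier? Here the blind forecast of 47.0 kcal/mol for the barrier in enthalpy at B97-D3/def2-mSVP in the gas phase (above the reactant as the data set optimised it) came out 3.1 kcal/mol too high.

And of the guess on the look of the transition state? Here the blind forecast that the transition state would be late holds: this is a late transition state.

And of the two lengths? For the bond to hydrogen, the blind forecast of 1.40 Å for C6-H6 at the transition state came out 0.18 Å too short. For the bond to nitrogen, the forecast of 2.05 Å for N1-C8 came out 0.25 Å too long.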